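How high is the barrier when this sulfur compound adds across the alkene, and what does the step look like?

The ring in which the bonds change has five atoms at the saddle point, and the reaction as drawn names them: `CC(C)/[CH:5]=[S+:2]/[O-:4].C[C:1](C)=[CH:8]CC#N>>CC(C)[C@H:5]1[S:2][O:4][C:1](C)(C)[C@H:8]1CC#N`. Take the sulfur compound, `CC(C)/[CH:5]=[S+:2]/[O-:4]`, to begin with. It offers a chain of three atoms, O4, S2 and C5. O4 bears a formal negative charge, S2 bears a formal positive charge, and S2 is doubly bonded to C5. C5 also bears one hydrogen and an isopropyl group. The alkene, `C[C:1](C)=[CH:8]CC#N`, offers the other two atoms. C1 bears two methyl groups, C8 bears one hydrogen and a cyanomethyl group, and a double bond joins C1 and C8.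

Now join the two ends of the chain to the two alkene carbons. The labels say which end goes where: C5-C8 forms, and O4-C1 forms. O4 thus ends up on the carbon with the two methyl groups, and C5 on the carbon with the cyanomethyl group. C5-S2 drops to a single bond, and C8-C1 drops to a single bond. The drawn structures show a single line between S2 and O4 on both sides, and the two formal charges are gone from the product.

Walk round the product, `CC(C)[C@H:5]1[S:2][O:4][C:1](C)(C)[C@H:8]1CC#N`, and you meet C5, S2, O4, C1 and C8, and then C5 again: a saturated ring of five atoms with sulfur and oxygen as neighbours. As drawn, C5 and C8 are stereocentres, and C1 keeps both methyl groups. The cyano group stands outside the ring, and none of its bonds change. The transition state in the calculation is endo.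

Energies are electronic, at B3LYP-D3(BJ)/def2-SVP; the barrier is counted from the complex of the two partners; each number in a solvent rests on single points at the gas-phase geometries and is set against the gas phase; 0.5 kcal/mol or less counts as about the same.

The calculation gives this step a barrier of 19.0 kcal/mol in the gas phase.

With the conductor-like model, acetonitrile lowers the barrier by 1.6 kcal/mol; toluene lowers it by 0.8 kcal/mol.

With SMD, acetonitrile lowers the barrier by 1.8 kcal/mol; toluene lowers it by 0.6 kcal/mol.

For each solvent the two continuum models, the conductor-like one and SMD, give barriers within 0.5 kcal/mol of each other.

By charge is meant the IAO charge.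

The labelled atoms are C5, S2 and O4 of the sulfur compound and C1 and C8 of the alkene, and at them C5-C8 and O4-C1 form while C5-S2 and C8-C1 drop to single bonds.

The labelled atoms bear 0.33 e less charge, whatever its sign, at the transition state than at the reactant end of the path.

Of every 100 steps computed alike whose labelled atoms bear over 0.10 e less charge, signs aside, at the transition state, acetonitrile in the conductor-like model lowers the barrier in 31, leaves it about the same in 35 and raises it in 34: this step is one of the 31 with the lower barrier; in SMD acetonitrile lowers this step's barrier.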